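Looking at `N[c:8]1[nH][nH:3][c:2](=[O:5])[cH:1]1` and `N[C:8]1([CH:1]=[C:2]=[O:5])N[NH:3]1`, the forecaster thought of a ring nitrogen shifting from one carbon to another. The drawn structures say this much: N3-C2 breaks and N3-C8 forms, so the five-membered ring contracts to a three-membered ring of C8 and two nitrogens. C1, C2 and O5 end up outside the ring as a chain hanging on C8. The amino group stays on C8 throughout. The reacting atoms N3, C2, C1 and C8 make up a ring of four atoms at the transition state.

The forecaster reasoned that the reactant shares its electrons over the whole ring, and that the amino group on C8 feeds further density into it. It reasoned that the product gives all of this up, with C8 saturated inside a small ring and a reactive cumulene on the side. The forecaster concluded that the product should lie high above the reactant, so that the transition state should look like the product. In the forecaster's view both changing bonds would have to be far along at the saddle point. It pictured N3 sliding directly across the ring interior, which should demand a heavily distorted geometry. The forecaster thought the amino group might support positive character at C8 as the new bond forms, and that O5 might help C2 on its way out. It judged that these two aids would not pay for what is given up. The forecaster therefore expected a very high barrier, a stretched N3-C2 and an N3-C8 close to its final length.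

Now the calculation, geometry to begin with. N3-C2 starts out as a normal ring bond: the calculation gives N3-C2 at 1.43 Å at the reactant end of the path. At the saddle point it gives 1.94 Å for N3-C8 and 2.50 Å for N3-C2 at the transition state. For reference, the finished new bond is N3-C8 at 1.45 Å at the product end of the path. The saddle point has a single imaginary frequency of 497i cm-1, and of the stretching of the two forming and breaking bonds in the imaginary mode, N3-C8 makes up 75%.

How far has each bond got? A note on definitions: the bond orders are of Wiberg's kind, in the IAO basis and the charges are IAO charges. The calculation gives N3-C2 with a bond order of 0.14 at the transition state and N3-C8 with a bond order of 0.40. Put as progress, N3-C2 has covered 87% of the way to its product bond order, while N3-C8 has covered 40% of the way to its product bond order. As for the sequence, along the path N3-C8 lags behind N3-C2, and along the path the bonds change in one stage. The side chain is taking on its new form too: the calculation gives C2-C1 with a bond order of 1.60 at the transition state and C2-O5 with a bond order of 2.03. What does the migrating nitrogen carry while it hangs between the two carbons? The calculation gives a charge of -0.29 e on N3 at the reactant end of the path and a charge of -0.56 e on N3 at the transition state. For the carbon that receives it the calculation gives a charge of 0.24 e on C8 at the reactant end of the path and a charge of 0.36 e on C8 at the transition state.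

Then the energies. Convention for these notes: energies are given in electronic energy at B3LYP-D3(BJ)/def2-SVP in the gas phase, unless something else is named, and a barrier is counted from the minimum at the reactant end of the path. The calculation gives a reaction energy of 57.1 kcal/mol in electronic energy between the minima at the two ends of the path at B3LYP-D3(BJ)/def2-SVP in the gas phase. For the climb itself, on this one geometry the barrier in electronic energy above the minimum at the reactant end of the path in the gas phase comes to 80.6 kcal/mol at M06-2X/def2-TZVP, 79.2 kcal/mol at ωB97M-V/def2-TZVP and 81.4 kcal/mol at B3LYP-D3(BJ)/def2-SVP.

Verdicts, item by item. On where the saddle point sits: the blind forecast that the transition state would be late holds: this is a late transition state. On the new bond: the blind forecast of 1.65 Å for N3-C8 at the transition state came out 0.29 Å too short. On the old bond: the forecast of 2.05 Å for N3-C2 came out 0.45 Å too short. On the height: the blind forecast of 68.0 kcal/mol for the barrier in electronic energy above the minimum at the reactant end of the path at B3LYP-D3(BJ)/def2-SVP in the gas phase came out 13.4 kcal/mol too low.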